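`N#C[C:9]1=[C:5](C#N)[C@@H:11]2[CH2:7][CH2:6][C@H:1]1[CH:3]=[C:10]2c1c(F)c(F)c(F)c(F)c1F>>N#C[c:9]1[c:5](C#N)[cH:11][c:10](-c2c(F)c(F)c(F)c(F)c2F)[cH:3][cH:1]1.[CH2:7]=[CH2:6]`

`N#C[C:9]1=[C:5](C#N)[C@H:11]2[CH2:7][CH2:6][C@@H:1]1[CH:3]=[C:10]2c1ccccc1>>N#C[c:9]1[c:5](C#N)[cH:11][c:10](-c2ccccc2)[cH:3][cH:1]1.[CH2:7]=[CH2:6]`

Taken from left to right as drawn, each of the two reactions is a retro-Diels-Alder loss of an alkene from a bicyclooctadiene to an arene.

The skeleton is shared. In the pentafluorophenyl member and in the phenyl member alike, the left-hand side is one bicyclic molecule with bridgehead carbons C1 and C11. Three bridges link those two: the methylene pair C6 and C7; C9 and C5, joined by a double bond and each carrying a cyano group; and C3 and C10, also joined by a double bond. The right-hand side is two separate molecules: ethene, made of C6 and C7, and an arene whose ring is C1, C3, C10, C11, C5 and C9.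

Same bond changes in both members. Two bonds are gone on the right: C11-C7 and C1-C6. C6-C7 rises to a double bond. In the ring, C5-C9 and C3-C10 are drawn double on the left, while C11-C5, C11-C10, C9-C1 and C1-C3 are drawn single; on the right, all of these are arene ring bonds.

The one change between the members is the group on C10: pentafluorophenyl in the pentafluorophenyl member, phenyl in the phenyl member. On the left, the group sits directly on an atom whose ring bonds change, next to C11, an end of the broken C11-C7, and two bonds from C1, an end of the broken C1-C6. On the right, it sits on the arene carbon C10, between C11 and C3 and across the ring from C9.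

At neither level is a structure relaxed again: reactants and products stand as optimised at B3LYP-D3(BJ)/def2-SVP; both reaction energies are defined alike: the difference between the separate, relaxed molecules of the two sides, with the left-hand side subtracted; lower means further towards the negative; at 1.0 kcal/mol or less apart, two reaction energies are too close to call; only the level changes; the reaction energies stay electronic and in the gas phase.

The reaction energies at B3LYP-D3(BJ)/def2-SVP are 6.2 kcal/mol (the pentafluorophenyl member) and 4.3 kcal/mol (the phenyl member); the difference comes to 1.9 kcal/mol, and the lower value belongs to the phenyl member.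

At ωB97M-V/def2-TZVP the pentafluorophenyl member shows a reaction energy of 8.3 kcal/mol, the phenyl member one of 6.6 kcal/mol; the difference comes to 1.7 kcal/mol, and the lower value belongs to the phenyl member.

Subtracting the pentafluorophenyl member's reaction energy from the phenyl member's gives the energy of a formal exchange: the phenyl member's reaction forwards, the pentafluorophenyl member's backwards.

The step from B3LYP-D3(BJ)/def2-SVP to ωB97M-V/def2-TZVP changes the reaction energy of the pentafluorophenyl member by +2.1 kcal/mol and that of the phenyl member by +2.3 kcal/mol; with its sign, the difference is -1.9 kcal/mol before and -1.7 kcal/mol after the change, 0.2 kcal/mol apart.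

From 110 reactions of this class 130 pairs were formed and counted: this change of level shifts a reaction energy by 4.4 kcal/mol and the difference within a pair by 0.3 kcal/mol, median sizes; in eight pairs out of ten the difference changes by at most 0.8 kcal/mol; 70 pairs can be ranked at B3LYP-D3(BJ)/def2-SVP, and at ωB97M-V/def2-TZVP the ranking is unchanged in 57, reversed in none and lost, as too close, in 13; this pair was itself counted for the class.

Looking ahead to the next pair of this class, the difference at B3LYP-D3(BJ)/def2-SVP is kept as the estimate at ωB97M-V/def2-TZVP, with 0.8 kcal/mol either way covering eight cases out of ten; the lower member stays the lower in 57 of 70 pairs that can be ranked; single reaction energies are shifted at least twice as much, 4.4 kcal/mol against 0.3 kcal/mol in the median; the accuracy of either level is not what these counts test.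

The rule, applied to this pair, misses by 0.2 kcal/mol, within the 0.8 kcal/mol allowed; the ranking is the same both times: the phenyl member lies lower at B3LYP-D3(BJ)/def2-SVP and at ωB97M-V/def2-TZVP.

How often such an estimate holds was counted on some computed cases of the class; for further cases it may hold less often.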